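Start with what sits on the reacting atoms. The ketene `O=[C:9]=[CH:5]F` has a fluorine and a hydrogen on C5, and C5 is double-bonded to C9, which carries the ketene oxygen. Acetaldehyde, `C[CH:6]=[O:1]`, has a methyl group and a hydrogen on C6, and C6 is double-bonded to O1. Two bonds form, C5-C6 and C9-O1, while C5-C9 drops to a single bond and C6-O1 drops to a single bond. The product, `C[C@@H]1OC(=O)[C@@H]1F`, is a four-membered ring.

The forecaster reasoned that the fluorine on C5 would make C9 more electrophilic and bring the barrier down. It thought the fluorine lone pairs might offset part of this. The forecaster judged that the methyl group would make O1 a slightly better nucleophile and C6 a slightly poorer electrophile, with a small net effect on the barrier. The forecaster expected the step to stay fairly demanding with no catalyst to help. For the overall energy, the forecaster argued that trading two pi bonds for two sigma bonds would be strongly favourable. It reasoned that the four-membered ring would hand back some of that gain. The reaction should still be clearly exothermic on balance.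

What follows is electronic energy at ωB97M-V/def2-TZVP on geometries from B3LYP-D3(BJ)/def2-SVP in the gas phase wherever nothing else is named, with each barrier counted from the separated molecules. The climb to the saddle point comes out as a barrier of 12.8 kcal/mol in electronic energy above the separated molecules at ωB97M-V/def2-TZVP//B3LYP-D3(BJ)/def2-SVP in the gas phase. The blind forecast of 24.0 kcal/mol for the barrier in electronic energy above the separated molecules at ωB97M-V/def2-TZVP//B3LYP-D3(BJ)/def2-SVP in the gas phase lies 11.2 kcal/mol over the calculated value. The calculation puts the overall change at a reaction energy of -45.3 kcal/mol in electronic energy between the separate, relaxed molecules of the two sides at ωB97M-V/def2-TZVP//B3LYP-D3(BJ)/def2-SVP in the gas phase. On that overall change, the blind forecast of -26.0 kcal/mol for the reaction energy in electronic energy between the separate, relaxed molecules of the two sides at ωB97M-V/def2-TZVP//B3LYP-D3(BJ)/def2-SVP in the gas phase lies 19.3 kcal/mol over the calculated value.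

Before I plan around that barrier, I want to know where the count begins. Take the complex as the start, and the same saddle point carries a barrier of 18.1 kcal/mol in electronic energy above the complex of the two partners at ωB97M-V/def2-TZVP//B3LYP-D3(BJ)/def2-SVP in the gas phase. The level used for the geometries has its own gap between the two starting points. Counted from the complex of the two partners the barrier in electronic energy at B3LYP-D3(BJ)/def2-SVP in the gas phase is 7.3 kcal/mol higher than counted from the separated molecules. Keep basis-set superposition in mind: with a double-zeta basis, partners that sit close use each other's basis functions, so the complex and the saddle point both come out a few kcal/mol too low relative to the separated molecules.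

Next comes the method, with the structures left untouched. Here, on the geometries optimised at B3LYP-D3(BJ)/def2-SVP, the saddle point's and those of the minima on both sides, the barrier in electronic energy above the separated molecules in the gas phase comes to 9.1 kcal/mol at B3LYP-D3(BJ)/def2-SVP, 7.5 kcal/mol at B3LYP-D3(BJ)/6-31G(d), 11.1 kcal/mol at M06-2X/6-31G(d), 13.5 kcal/mol at M06-2X/def2-TZVP and 12.8 kcal/mol at ωB97M-V/def2-TZVP. Each change of method can be read on its own. Set against B3LYP-D3(BJ)/def2-SVP, B3LYP-D3(BJ)/6-31G(d)//B3LYP-D3(BJ)/def2-SVP lowers the barrier, counted from the separated molecules, by 1.6 kcal/mol, both in electronic energy in the gas phase. In the same way, set against B3LYP-D3(BJ)/def2-SVP, M06-2X/6-31G(d)//B3LYP-D3(BJ)/def2-SVP raises the barrier, counted from the separated molecules, by 2.0 kcal/mol, both in electronic energy in the gas phase. The third comparison runs along the same lines: set against B3LYP-D3(BJ)/def2-SVP, M06-2X/def2-TZVP//B3LYP-D3(BJ)/def2-SVP raises the barrier, counted from the separated molecules, by 4.4 kcal/mol, both in electronic energy in the gas phase.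

One setting remains, the surrounding medium, and I would want to see it before choosing a solvent. Going from the gas phase to a conductor-like polarizable continuum model of acetonitrile at B3LYP-D3(BJ)/def2-SVP, in electronic energy, moves the barrier, counted from the separated molecules, by 0.9 kcal/mol, which counts as about the same, and going from the gas phase to the SMD (solvation model based on density) continuum model of acetonitrile at B3LYP-D3(BJ)/def2-SVP, in electronic energy, moves the barrier, counted from the separated molecules, by 0.0 kcal/mol, which counts as about the same. For the other solvent, going from the gas phase to a conductor-like polarizable continuum model of toluene at B3LYP-D3(BJ)/def2-SVP, in electronic energy, moves the barrier, counted from the separated molecules, by 0.6 kcal/mol, which counts as about the same, and going from the gas phase to the SMD (solvation model based on density) continuum model of toluene at B3LYP-D3(BJ)/def2-SVP, in electronic energy, moves the barrier, counted from the separated molecules, by 0.1 kcal/mol, which counts as about the same.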